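I start with what is drawn. The reactant is `COc1cccc([C@@H:9]([CH:6]=[CH2:7])[O:4][C:1]#[N:5])c1`. C9 is a stereocentre. It carries an aryl ring with a methoxy group, the vinyl group made of C6 and C7, and the oxygen O4. O4 is joined to C1, and C1 bears a triple bond to N5. I count along the chain N5, C1, O4, C9, C6, C7. That makes six atoms, and they form a ring of six atoms at the transition state. The product is `COc1cccc(/[CH:9]=[CH:6]/[CH2:7][N:5]=[C:1]=[O:4])c1`. N5-C7 forms. O4-C9 breaks. C9-C6 rises to a double bond, and C6-C7 drops to a single bond. C1-O4 rises to a double bond, and C1-N5 drops from a triple to a double bond. The double bond of the product stands next to the aryl ring.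

What would one say about the energies without a computer? The forecaster reasoned that the heteroatoms make the breaking bond weak and the forming bond strong. It reasoned that the aryl ring on C9 would steady any positive character arising there. It expected the coming conjugation of the double bond with the ring to help the saddle point as well. The forecaster judged the cyanate group to be rich in energy next to the isocyanate group, so it expected a strong release of energy.

Now I need a convention: the level is ωB97M-V/def2-TZVP//B3LYP-D3(BJ)/def2-SVP in the gas phase and the energies are given in electronic energy, unless something else is named; a barrier is counted from the reactant at its lowest located minimum. For the climb, the saddle point stands for a 15.7 kcal/mol barrier in electronic energy above the reactant at its lowest located minimum at ωB97M-V/def2-TZVP//B3LYP-D3(BJ)/def2-SVP in the gas phase. On the height: the blind forecast of 22.0 kcal/mol for the barrier in electronic energy above the reactant at its lowest located minimum at ωB97M-V/def2-TZVP//B3LYP-D3(BJ)/def2-SVP in the gas phase was 6.3 kcal/mol too high.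

I commit to that and change the kind of energy. With zero-point energy I get a 14.7 kcal/mol barrier in electronic energy with zero-point energy above the reactant at its lowest located minimum at ωB97M-V/def2-TZVP//B3LYP-D3(BJ)/def2-SVP in the gas phase. Enthalpy comes next: going from electronic energy to enthalpy at B3LYP-D3(BJ)/def2-SVP in the gas phase lowers the barrier, counted from the reactant at its lowest located minimum, by 1.2 kcal/mol. Then the free energy, where the calculation has a 15.3 kcal/mol barrier in free energy (harmonic, 1 atm) above the reactant at its lowest located minimum at ωB97M-V/def2-TZVP//B3LYP-D3(BJ)/def2-SVP in the gas phase. The standard state is the next setting, and it leaves me with a 15.3 kcal/mol barrier in free energy (harmonic, 1 M) above the reactant at its lowest located minimum at ωB97M-V/def2-TZVP//B3LYP-D3(BJ)/def2-SVP in the gas phase.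

Soft vibrations deserve a second look. After Grimme, each vibration's entropy lies between that of a harmonic oscillator and that of a free rotor, nearer to the rotor the softer the vibration, while zero-point energy and enthalpy stay harmonic. Treated so, the step has a 15.1 kcal/mol barrier in free energy (low modes after Grimme, 1 atm) above the reactant at its lowest located minimum at ωB97M-V/def2-TZVP//B3LYP-D3(BJ)/def2-SVP in the gas phase.

From where do I count? Another starting point is the minimum where the path ends on the reactant side, which yields a 15.1 kcal/mol barrier in electronic energy above the minimum at the reactant end of the path at ωB97M-V/def2-TZVP//B3LYP-D3(BJ)/def2-SVP in the gas phase.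

One number remains, the balance between the two sides, which is a reaction energy of -27.6 kcal/mol in electronic energy between the separate, relaxed molecules of the two sides at ωB97M-V/def2-TZVP//B3LYP-D3(BJ)/def2-SVP in the gas phase. The blind forecast of -24.0 kcal/mol for the reaction energy in electronic energy between the separate, relaxed molecules of the two sides at ωB97M-V/def2-TZVP//B3LYP-D3(BJ)/def2-SVP in the gas phase was 3.6 kcal/mol too high.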